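What happens to the atoms of this azide when the ring closes, and what does the calculation make of the step?

Look at what sits at the reacting atoms in `COCc1cc[n:4][c:8]([N:3]=[N+:9]=[N-:5])c1`: C8 carries the azide chain of N3, N9 and N5, and the ring nitrogen N4 is bonded directly to C8. On the other side of the arrow stands `COCc1cc[n:4]2[c:8](c1)[n:3][n:9][n:5]2`. As drawn, from left to right, this step is an azide-tetrazole ring closure.

The left-hand molecule is a pyridine ring with two substituents: the azide group on C8 and a methoxymethyl group on the ring carbon across from N4, with one ring carbon lying between that position and C8. The chain is drawn with N3 singly bonded to C8, a double bond from N3 to N9 and another from N9 to N5, with a positive formal charge on N9 and a negative one on N5. The right-hand molecule is a neutral bicycle, a six-membered ring fused to a five-membered one. The five-membered ring is made up of N4, C8, N3, N9 and N5. The new bond is N4-N5, joining the end of the chain to the ring nitrogen, and no bond is lost. C8-N3 gains double-bond character.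

The geometries come from B3LYP-D3(BJ)/def2-SVP and stay the same at both levels; a reaction energy is the difference between the reactant and the product, each at its lowest located minimum; the energies are electronic, in the gas phase. For this step the calculation gives a reaction energy of 0.9 kcal/mol at B3LYP-D3(BJ)/def2-SVP and of -4.8 kcal/mol at ωB97M-V/def2-TZVP, a shift of -5.7 kcal/mol; so the reaction energy changes sign with the level. In this class, with 401 steps counted, the shift has a median of -5.7 kcal/mol, eight of ten from -6.2 kcal/mol to -5.1 kcal/mol; this step, one of those counted, lies inside that span. As to a further step of the class, take 5.7 kcal/mol off its reaction energy at B3LYP-D3(BJ)/def2-SVP to estimate the one at ωB97M-V/def2-TZVP; 0.6 kcal/mol is the margin (how far that span reaches from its median); what the margin covers is the shift's spread among the counted steps, not the error of either level. Worked on this step, 0.9 kcal/mol less 5.7 kcal/mol makes -4.8 kcal/mol: the value at ωB97M-V/def2-TZVP, to the tenth.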